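Picture the forecaster looking at two drawn molecules and nothing else. The forecaster thought at once of a three-atom unit adding across a double bond to close a ring. You can read the framework off the drawings yourself: partner A is `[CH2-:4]/[N+:2](C)=[CH:6]\C#N`, which bears N2, C4 and C6, and partner B is `[CH2:3]=[CH:5]C`, which bears C3 and C5. In `C/[N+:2]([CH2-:4])=[CH:6]/C#N` the nitrogen N2 carries a methyl group and a formal positive charge, C4 is a methylene end drawn with a formal negative charge, and C6 bears the cyano group. In `C[CH:5]=[CH2:3]` the atom C3 is the unsubstituted end of the double bond and C5 bears the methyl group. The product `C[C@H:5]1[CH2:3][CH2:4][N:2](C)[C@@H:6]1C#N` is a five-membered ring with one nitrogen in it. Which bonds must appear? C6-C5 forms and C4-C3 forms, and that closes the ring.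

How did the reasoning go from there? The forecaster reasoned that the two ends of the three-atom unit differ. It thought that the methylene end would carry the nucleophilic character, and that the cyano group would drain electron density from the other end. The forecaster pictured the methylene end reaching for the unsubstituted alkene carbon, while the methyl-bearing carbon was expected to take its time in bonding to the cyano-bearing carbon. The contact at the methylene end should therefore be the shorter of the two at the saddle point. On the barrier, the forecaster judged that additions of this kind would be facile as a class. It reasoned that the cyano group would dull the reactivity toward a plain alkene, and that the endo arrangement and the loss of entropy would add to the cost. The forecaster concluded that the reaction would release much free energy with the new bonds still long at the top, so the saddle point should lie early along the path.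

Now turn to the optimised endo saddle point, and take the geometry one contact at a time. What is the distance at the cyano-bearing end? The optimised structure has C6-C5 at 2.51 Å at the transition state. For this contact, the forecast of 2.42 Å for C6-C5 was 0.09 Å too short, which counts as a hit. And at the methylene end? There the structure shows C4-C3 at 2.29 Å. The forecast of 2.20 Å for C4-C3 was 0.09 Å too short, which counts as a hit. For scale, the finished ring has C6-C5 at 1.55 Å at the product end of the path and C4-C3 at 1.54 Å.

Distances are one way to look at a bond; the electrons are another. A word on definitions: the bond orders are of Wiberg's kind, in the IAO basis and the charges are IAO charges, at B3LYP-D3(BJ)/def2-SVP. In these terms you find C6-C5 with a bond order of 0.24 at the transition state and C4-C3 with a bond order of 0.33. The old double bond of partner B appears as C5-C3 with a bond order of 1.61, and inside partner A you meet C4-N2 with a bond order of 1.36. How does the path as a whole look? Along the path the bonds change in one stage, with a synchronicity of 0.86 at the transition state. How much of the change has been made at the top? The two forming bonds have made 28% of their change in bond order on average at the transition state. On the place of the saddle point along the path: the blind forecast that the transition state would be early holds: this is an early transition state.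

That leaves the energies, and you need the convention before any value: energies are given in free energy (harmonic, 1 M) at ωB97M-V/def2-TZVP//B3LYP-D3(BJ)/def2-SVP in the gas phase, unless something else is named, and a barrier is counted from the complex of the two partners. Where does the path end? The ring closure comes with a reaction energy of -51.6 kcal/mol in free energy (harmonic, 1 M) between the minima at the two ends of the path at ωB97M-V/def2-TZVP//B3LYP-D3(BJ)/def2-SVP in the gas phase. How high is the top? The climb comes out as a 12.5 kcal/mol barrier in free energy (harmonic, 1 M) above the complex of the two partners at ωB97M-V/def2-TZVP//B3LYP-D3(BJ)/def2-SVP in the gas phase. Set against that value, the blind forecast of 21.0 kcal/mol for the barrier in free energy (harmonic, 1 M) above the complex of the two partners at ωB97M-V/def2-TZVP//B3LYP-D3(BJ)/def2-SVP in the gas phase was 8.5 kcal/mol too high.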